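`COC/[N:7]=[C:6](\C)[O:5][C:8](C)=O>>COC[N:7]([C:6](C)=[O:5])[C:8](C)=O`

`C[C:8](=O)[O:5]/[C:6](C)=[N:7]/C1CCCC1>>C[C:8](=O)[N:7](C1CCCC1)[C:6](C)=[O:5]`

Read from left to right, both reactions drawn here are of one class: each is a Mumm rearrangement.

The single change between the two structures is the group on N7: the methoxymethyl member carries a methoxymethyl group there, the cyclopentyl member a cyclopentyl group. The methoxymethyl group is a methylene unit bearing a methoxy group, and its methylene carbon is the atom attached to nitrogen. The cyclopentyl group is a saturated ring of five carbon atoms, attached through one ring carbon. In everything else the two reactants are the same. C6 bears a methyl group, a double bond to N7 and a single bond to O5, and O5 carries an acetyl group whose carbonyl carbon is C8. Each reaction transfers this acetyl group from oxygen to nitrogen: the N7-C8 bond forms and the O5-C8 bond breaks. C6-O5 rises to a double bond, and C6-N7 drops to a single bond. The changed group therefore sits directly on a reacting atom, N7, which gains a bond, and its own bonds stay as drawn. In each product, N7 is bound to three carbon atoms: C6 and C8, the carbonyl carbons of two acetyl groups, and the attached carbon of the changed group. O5 is now the carbonyl oxygen on C6.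

The barriers are given at B3LYP-D3(BJ)/def2-SVP, in the gas phase, all of them; which barrier is the lower is said only for gaps over 1.0 kcal/mol; either member's barrier starts from the reactant at its lowest located minimum; no structure is optimised anew for the other kind of energy: geometries and harmonic frequencies are those of B3LYP-D3(BJ)/def2-SVP; for the free energies every molecule counts as an ideal gas at 1 atm and 298.15 K.

The barriers in electronic energy are 16.4 kcal/mol for the methoxymethyl member and 16.5 kcal/mol for the cyclopentyl member: the two lie 0.1 kcal/mol apart, too close to call.

In free energy one finds a barrier of 17.1 kcal/mol for the methoxymethyl member and of 18.3 kcal/mol for the cyclopentyl member; between the two lies a gap of 1.2 kcal/mol, the methoxymethyl member being the lower.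

The change from electronic energy to free energy moves the methoxymethyl member's barrier by +0.7 kcal/mol and the cyclopentyl member's by +1.8 kcal/mol; with its sign, as the cyclopentyl member's barrier less the methoxymethyl member's, the gap reads +0.1 kcal/mol and then +1.2 kcal/mol: a move of 1.1 kcal/mol.

With 136 pairs of 109 reactions of this class counted, the median size of a barrier's move is 0.2 kcal/mol, that of a gap's move 0.3 kcal/mol; 0.6 kcal/mol or less is the move of eight gaps in ten; of the 70 pairs whose gap is called in electronic energy, the order in free energy is the same in 66, the reverse in none and too close to call in 4; this pair is among those counted.

Turning to a further pair of the class, take the gap in electronic energy as the estimate of the gap in free energy, usually to within 0.6 kcal/mol; the barriers themselves move no further in this class: 0.2 kcal/mol in the median against 0.3 kcal/mol; what is counted is what the change of the kind of energy does to a pair's gap, not the error of the harmonic treatment.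

This pair's gap moves by 1.1 kcal/mol, beyond the allowance of 0.6 kcal/mol; in electronic energy the two are too close to call; in free energy the methoxymethyl member has the lower barrier.

How often such an estimate holds was counted on some computed cases of the class; for further cases it may hold less often.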